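`CC(C)(C)[S@:6](=[O:9])[S:8][CH2:2]c1ccoc1`

The bonds H2-O9, H2-C2 and S8-S6 are the ones to be made and broken in `CC(C)(C)[S@:6](=[O:9])[S:8][CH2:2]c1ccoc1>>CC(C)(C)[S:6][OH:9].c1cc([CH:2]=[S:8])co1`: H2-O9 forms, while H2-C2 and S8-S6 break. As drawn, from left to right, this step is a syn elimination of a thiosulfinate over five centres, giving a thiocarbonyl compound and a sulfenic acid.

The reactant `CC(C)(C)[S@:6](=[O:9])[S:8][CH2:2]c1ccoc1` is a single molecule with two sulfur atoms joined to each other. S6 carries a tert-butyl group, the oxygen O9 and S8, and it is drawn with a defined configuration. S8 has one further neighbour, the methylene carbon C2. C2 bears H2, a second hydrogen and a furan ring, attached through a ring carbon that is not bonded to the ring oxygen. The chain of heavy atoms runs C2, S8, S6, O9, with H2 on C2 at one end and O9 at the other. At the saddle point the reacting atoms C2, S8, S6, O9 and H2 form a ring of five atoms. Between the atoms of the chain, C2-S8 rises to a double bond and S6-O9 drops to a single bond. Two molecules result: `CC(C)(C)[S:6][OH:9]`, in which O9 now bears the former H2, and `[S:8]=[CH:2]c1ccoc1`, in which S8 is a terminal sulfur on C2.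

The class here is one where one molecule passes through the saddle point; the barriers stand above the reactant at its lowest located minimum, and B3LYP-D3(BJ)/def2-SVP supplied energies, geometries and harmonic frequencies, for an ideal gas at 298.15 K and 1 atm. The Gibbs free energy of activation is the electronic barrier plus the changes in zero-point energy and thermal enthalpy, plus the entropy term, which is minus the temperature times the change in entropy. -3.2 kcal/mol: that is the correction of this step, whose barrier is 16.0 kcal/mol in electronic energy and 12.8 kcal/mol in free energy. The class is counted over 96 steps: their median correction is -3.2 kcal/mol, and four in five of them fall between -4.1 kcal/mol and -2.8 kcal/mol; the step told here lies inside that range. To estimate a further step of this class, take 3.2 kcal/mol off its electronic barrier and expect to be within 0.9 kcal/mol, as for at least four in five counted steps. Here: 16.0 kcal/mol less 3.2 kcal/mol leaves 12.8 kcal/mol, against 12.8 kcal/mol computed: 0.0 kcal/mol apart, inside the margin. The def2-SVP basis is too small for the bonds of oxidised sulfur. With the geometries unchanged, a better level, ωB97M-V/def2-TZVP, gives this step an electronic barrier of 27.0 kcal/mol.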